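`C1CCC([C:5](=[O:4])[SiH3:6])C1`

Start with the drawing. The carbonyl carbon C5 carries three things: the cyclopentyl ring, the oxygen O4 through a double bond, and a silyl group whose silicon, Si6, bears three hydrogens. The step as drawn is `C1CCC([C:5](=[O:4])[SiH3:6])C1>>C1CCC([C:5][O:4][SiH3:6])C1`. On the right, Si6 sits on O4, and C5 is left with two bonds, one to O4 and one to the ring carbon. Si6-O4 forms, Si6-C5 breaks and C5-O4 drops to a single bond. The step drawn here, read from left to right, is a 1,2-shift of silicon from carbon to oxygen in an acylsilane.

The forecaster reasoned that the strong pull of silicon toward oxygen should make the swap of a silicon-carbon bond for a silicon-oxygen bond favourable. The forecaster argued that losing the carbonyl double bond and creating a divalent carbon should cost more than that swap pays. It thought that the oxygen lone pair should ease the divalent carbon in part. The forecaster concluded that the product should lie above the reactant. The forecaster argued that the barrier should exceed the reaction energy because silicon would have to bridge C5 and O4 as the pi bond breaks. It reasoned that silicon should tolerate that bridging and that the extra cost should stay limited.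

Now the energies. What follows is electronic energy at ωB97M-V/def2-TZVP on geometries from B3LYP-D3(BJ)/def2-SVP in the gas phase wherever nothing else is named, with each barrier counted from the reactant at its lowest located minimum. For the saddle point between these two structures, the calculation gives a 29.9 kcal/mol barrier in electronic energy above the reactant at its lowest located minimum at ωB97M-V/def2-TZVP//B3LYP-D3(BJ)/def2-SVP in the gas phase. The blind forecast of 33.0 kcal/mol for the barrier in electronic energy above the reactant at its lowest located minimum at ωB97M-V/def2-TZVP//B3LYP-D3(BJ)/def2-SVP in the gas phase was 3.1 kcal/mol too high.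

A synthetic chemist will want to see the other ways of quoting this climb. Zero-point energy comes first, with a 29.3 kcal/mol barrier in electronic energy with zero-point energy above the reactant at its lowest located minimum at ωB97M-V/def2-TZVP//B3LYP-D3(BJ)/def2-SVP in the gas phase. Enthalpy is next, with a 28.9 kcal/mol barrier in enthalpy above the reactant at its lowest located minimum at ωB97M-V/def2-TZVP//B3LYP-D3(BJ)/def2-SVP in the gas phase. The harmonic free energy brings a 29.5 kcal/mol barrier in free energy (harmonic, 1 atm) above the reactant at its lowest located minimum at ωB97M-V/def2-TZVP//B3LYP-D3(BJ)/def2-SVP in the gas phase. Treating the low modes after Grimme brings a 29.5 kcal/mol barrier in free energy (low modes after Grimme, 1 atm) above the reactant at its lowest located minimum at ωB97M-V/def2-TZVP//B3LYP-D3(BJ)/def2-SVP in the gas phase.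

Then comes the standard state. The standard state is the reference concentration of a dissolved species, the amount per volume at which its free energy is quoted. On that footing the harmonic treatment brings a 29.5 kcal/mol barrier in free energy (harmonic, 1 M) above the reactant at its lowest located minimum at ωB97M-V/def2-TZVP//B3LYP-D3(BJ)/def2-SVP in the gas phase. The low modes after Grimme bring a 29.5 kcal/mol barrier in free energy (low modes after Grimme, 1 M) above the reactant at its lowest located minimum at ωB97M-V/def2-TZVP//B3LYP-D3(BJ)/def2-SVP in the gas phase.

Next, the same geometries at other levels. With the saddle point and the minima on both sides kept as optimised at B3LYP-D3(BJ)/def2-SVP, the barrier in electronic energy above the reactant at its lowest located minimum in the gas phase comes to 37.6 kcal/mol at B3LYP-D3(BJ)/def2-SVP, 32.5 kcal/mol at PBE0-D3(BJ)/def2-TZVP, 32.7 kcal/mol at ωB97X-D/def2-TZVP and 29.9 kcal/mol at ωB97M-V/def2-TZVP. Against the level of the geometries, going from B3LYP-D3(BJ)/def2-SVP to PBE0-D3(BJ)/def2-TZVP//B3LYP-D3(BJ)/def2-SVP, in electronic energy in the gas phase, lowers the barrier, counted from the reactant at its lowest located minimum, by 5.1 kcal/mol. Likewise, going from B3LYP-D3(BJ)/def2-SVP to ωB97X-D/def2-TZVP//B3LYP-D3(BJ)/def2-SVP, in electronic energy in the gas phase, lowers the barrier, counted from the reactant at its lowest located minimum, by 4.9 kcal/mol.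

Last, where the step leads. The step ends with a reaction energy of 27.6 kcal/mol in electronic energy between the minima at the two ends of the path at ωB97M-V/def2-TZVP//B3LYP-D3(BJ)/def2-SVP in the gas phase. Beside it stands a reaction energy of 27.7 kcal/mol in electronic energy between the separate, relaxed molecules of the two sides at ωB97M-V/def2-TZVP//B3LYP-D3(BJ)/def2-SVP in the gas phase. The blind forecast of 22.0 kcal/mol for the reaction energy in electronic energy between the separate, relaxed molecules of the two sides at ωB97M-V/def2-TZVP//B3LYP-D3(BJ)/def2-SVP in the gas phase was 5.7 kcal/mol too low. There is also a reaction energy of 34.5 kcal/mol in electronic energy between the minima at the two ends of the path at B3LYP-D3(BJ)/def2-SVP in the gas phase.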